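What can be read off the drawing before any energy is asked for? The first molecule, `CO[c:3]1[cH:9][cH:6]o[cH:5]1`, is a five-membered ring with one oxygen in it. A methoxy group stands on C3, and C3 is joined to C5 on one side and to C9 on the other. C5 and C6 are the two ring carbons next to the ring oxygen. The second molecule, `O=[N+]([O-])[CH:4]=[CH2:8]`, is an alkene whose C4 bears a nitro group, while C8 is a plain methylene end. In the product `CO[C:3]1=[CH:9][C@@H:6]2O[C@H:5]1[CH2:8][C@@H:4]2[N+](=O)[O-]` two new bonds are drawn: C6-C4 forms and C5-C8 forms. C9-C3 rises to a double bond, whereas C6-C9, C3-C5 and C4-C8 each drop to a single bond. The reacting atoms make a ring of six at the transition state, and its shape is endo.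

How high should the climb be? The forecaster reasoned that the five-membered ring is a reluctant partner because it would have to give up the stabilisation of its cyclic pi system. It thought that the methoxy group on C3 should push electron density toward C5, the carbon that bonds to C8. The forecaster judged the nitro group to be a very strong acceptor, so it expected the pairing to pull the barrier below that of the unsubstituted ring.

And how much energy should be released? The forecaster argued that two sigma bonds in place of two pi bonds would pay well. It expected the lost ring stabilisation and the bridged bicyclic frame to take back a good share of that.

Before any number can be weighed, its convention has to be known: what follows is electronic energy at ωB97M-V/def2-TZVP on geometries from B3LYP-D3(BJ)/def2-SVP in the gas phase wherever nothing else is named, with each barrier counted from the separated molecules. For this saddle point the calculation gives a 7.7 kcal/mol barrier in electronic energy above the separated molecules at ωB97M-V/def2-TZVP//B3LYP-D3(BJ)/def2-SVP in the gas phase. The blind forecast of 15.0 kcal/mol for the barrier in electronic energy above the separated molecules at ωB97M-V/def2-TZVP//B3LYP-D3(BJ)/def2-SVP in the gas phase was 7.3 kcal/mol too high. The two sides of the reaction are separated by a reaction energy of -24.1 kcal/mol in electronic energy between the separate, relaxed molecules of the two sides at ωB97M-V/def2-TZVP//B3LYP-D3(BJ)/def2-SVP in the gas phase. On that second quantity, the blind forecast of -13.0 kcal/mol for the reaction energy in electronic energy between the separate, relaxed molecules of the two sides at ωB97M-V/def2-TZVP//B3LYP-D3(BJ)/def2-SVP in the gas phase was 11.1 kcal/mol too high.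

Does the barrier stay put when only the level is changed? With nothing reoptimised, keeping the structures of the saddle point and of the minima on both sides as B3LYP-D3(BJ)/def2-SVP gave them, the barrier in electronic energy above the separated molecules in the gas phase is 1.4 kcal/mol at B3LYP-D3(BJ)/def2-SVP, 0.8 kcal/mol at B3LYP-D3(BJ)/6-31G(d), 3.9 kcal/mol at M06-2X/6-311+G(d,p), 4.6 kcal/mol at ωB97X-D/def2-SVP and 7.7 kcal/mol at ωB97M-V/def2-TZVP. Taken one by one against the geometry's own level, going from B3LYP-D3(BJ)/def2-SVP to B3LYP-D3(BJ)/6-31G(d)//B3LYP-D3(BJ)/def2-SVP, in electronic energy in the gas phase, moves the barrier, counted from the separated molecules, by 0.6 kcal/mol, which counts as about the same. Next, going from B3LYP-D3(BJ)/def2-SVP to M06-2X/6-311+G(d,p)//B3LYP-D3(BJ)/def2-SVP, in electronic energy in the gas phase, raises the barrier, counted from the separated molecules, by 2.5 kcal/mol. For the third, going from B3LYP-D3(BJ)/def2-SVP to ωB97X-D/def2-SVP//B3LYP-D3(BJ)/def2-SVP, in electronic energy in the gas phase, raises the barrier, counted from the separated molecules, by 3.2 kcal/mol.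

What does a surrounding medium do to the same saddle point? For toluene, going from the gas phase to a conductor-like polarizable continuum model of toluene at B3LYP-D3(BJ)/def2-SVP, in electronic energy, moves the barrier, counted from the separated molecules, by 0.6 kcal/mol, which counts as about the same, and going from the gas phase to the SMD (solvation model based on density) continuum model of toluene at B3LYP-D3(BJ)/def2-SVP, in electronic energy, moves the barrier, counted from the separated molecules, by 0.7 kcal/mol, which counts as about the same. For acetonitrile, going from the gas phase to a conductor-like polarizable continuum model of acetonitrile at B3LYP-D3(BJ)/def2-SVP, in electronic energy, lowers the barrier, counted from the separated molecules, by 1.3 kcal/mol, and going from the gas phase to the SMD (solvation model based on density) continuum model of acetonitrile at B3LYP-D3(BJ)/def2-SVP, in electronic energy, lowers the barrier, counted from the separated molecules, by 1.8 kcal/mol.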